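Two groups flank the reacting atoms of `C[O:6][C:7][CH2:9]c1ccoc1>>C[O:6]/[CH:7]=[CH:9]\c1ccoc1`. C7 carries the methoxy group through O6 and has no hydrogen as drawn. Its neighbour C9 carries the furan ring and two hydrogens, one of them H9.

As drawn, from left to right, this step is a 1,2-shift of hydrogen in a singlet carbene.

Which bonds have to change? Comparing the two drawings, H9-C7 forms and H9-C9 breaks, while C9-C7 rises to a double bond. The furan ring and the methoxy group stay attached to their carbons. That leaves several questions open. Where does H9 stand at the saddle point between C9 and C7? Does the carbon-carbon bond take part in the same movement? What happens at O6-C7, which is drawn single on both sides?

Start with the moving atom. On the reactant side, the bond to be broken has an H9-C9 distance of 1.11 Å at the reactant end of the path. On the product side, the new bond has an H9-C7 distance of 1.09 Å at the product end of the path. Between those ends stands a saddle point with a single imaginary frequency of 1437i cm-1. There, H9-C7 at the transition state, 1.33 Å, and H9-C9, 1.33 Å, are about the same.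

How far has each bond come in electronic terms? By bond order is meant the Wiberg bond order in the IAO basis, by charge the IAO charge, at B3LYP-D3(BJ)/def2-SVP. The two bonds to the moving atom appear as H9-C7 with a bond order of 0.44 at the transition state and H9-C9 with a bond order of 0.46.

Where does this place the saddle point between reactant and product? The two forming and breaking bonds have made 48% of their change in bond order on average, and this is a central transition state.

What of the bonds between the heavier atoms? The calculation has C9-C7 with a bond order of 1.42 at the transition state and O6-C7 with a bond order of 1.23.

Next, how does charge move among the three atoms involved in the shift? The migrating atom has a charge of 0.11 e on H9 at the reactant end of the path and a charge of 0.23 e on H9 at the transition state. The carbon it leaves has a charge of -0.29 e on C9 at the reactant end of the path and a charge of -0.22 e on C9 at the transition state. The carbon it reaches has a charge of -0.01 e on C7 at the reactant end of the path and a charge of -0.09 e on C7 at the transition state.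

Does anything intervene between the two ends? The path has a single stage.

That leaves the energy: how high is the climb to this saddle point, and where does the step end? The setting, unless another is named: free energy (harmonic, 1 atm), ωB97M-V/def2-TZVP//B3LYP-D3(BJ)/def2-SVP, the gas phase, with a barrier measured from the minimum at the reactant end of the path. The climb comes out as a barrier of 21.7 kcal/mol at ωB97M-V/def2-TZVP//B3LYP-D3(BJ)/def2-SVP in the gas phase, in free energy (harmonic, 1 atm), above the minimum at the reactant end of the path. The step ends with a reaction energy of -44.7 kcal/mol at ωB97M-V/def2-TZVP//B3LYP-D3(BJ)/def2-SVP in the gas phase, in free energy (harmonic, 1 atm), between the minima at the two ends of the path.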